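Let us start from what stands on the board, the reaction as drawn: `CC[CH:2]=[N+:1]=[N-:5].C[C:6]#[C:4]CO>>CC[C@H:2]1[N:1]=[N:5][C:6](C)=[C:4]1CO`. On the left we have `CC[CH:2]=[N+:1]=[N-:5]`. Its carbon C2 carries an ethyl group and one hydrogen and is joined by a double bond to N1, the central nitrogen, which bears the formal positive charge; the terminal nitrogen N5 bears the formal negative charge. The second partner is `C[C:6]#[C:4]CO`. Here C6 and C4 share the triple bond, C6 carries a methyl group, and C4 carries a hydroxymethyl group.

As drawn, from left to right, this step is a 1,3-dipolar cycloaddition of a diazo compound to an alkyne.

Two bonds form, C2-C4 and N5-C6. That joins C2 to the carbon with the hydroxymethyl group and N5 to the carbon with the methyl group. The product `CC[C@H:2]1[N:1]=[N:5][C:6](C)=[C:4]1CO` has a ring of five atoms. Going round it we meet C2, N1, N5, C6 and C4, with the ethyl group and a hydrogen on C2. C2-N1 drops to a single bond. C4-C6 is a triple bond on the left of the arrow and a double bond on the right. N1-N5 is drawn double on both sides.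

Before any energy, we agree on our terms. The level is B3LYP-D3(BJ)/def2-SVP in the gas phase, the energies are given in electronic energy and a barrier is counted from the complex of the two partners, unless something else is named. By bond order is meant the Wiberg bond order in the IAO basis.

Three things are open for us: where the transition state lies, how high the barrier is, and how far the bond changes have come at the transition state.

Where does the transition state lie? The transition state is reached at 32% of the stretch of the path in which the bonds change. The atoms to watch are C2 and C4, and N5 and C6. 32% of the way along the stretch of the path in which the bonds change, the electronic energy at B3LYP-D3(BJ)/def2-SVP in the gas phase lies 16.3 kcal/mol above the complex of the two partners; C2-C4 measures 2.28 Å (bond order 0.28), N5-C6 measures 2.33 Å (0.24).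

How high is the barrier? The climb comes out as a barrier that comes to 16.3 kcal/mol above the complex of the two partners, in electronic energy at B3LYP-D3(BJ)/def2-SVP in the gas phase. Beside it stands a barrier that comes to 18.1 kcal/mol above the complex of the two partners, in electronic energy at ωB97M-V/def2-TZVP//B3LYP-D3(BJ)/def2-SVP in the gas phase.

How far have the bond changes come at the transition state? Judged by how far the bond changes have come at the transition state, 25% on average (under 40% early, over 60% late), the transition state is early; the per cent of the stretch says where it lies on the way, which is another measure. Along the path the bonds change in one stage.

Now we go on along the path, and our eyes return to C2-C4 and N5-C6. 100% of the way along the stretch of the path in which the bonds change, the electronic energy at B3LYP-D3(BJ)/def2-SVP in the gas phase lies 39.5 kcal/mol below the complex of the two partners; C2-C4 measures 1.55 Å (bond order 0.97), N5-C6 measures 1.53 Å (1.00). From the point at 100% of that stretch the energy has 12.3 kcal/mol yet to fall to the minimum at the product end of the path. The calculation gives a reaction energy of -51.8 kcal/mol between the minima at the two ends of the path, in electronic energy at B3LYP-D3(BJ)/def2-SVP in the gas phase.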